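`C[C:5]#[N+:4][O-:2].O=C1C=CC(=O)[CH:7]=[C:6]1Br>>C[C:5]1=[N:4][O:2][C@@H:7]2C(=O)C=CC(=O)[C@:6]12Br`

`C[C:5]#[N+:4][O-:2].O=C1C=CC(=O)[CH:7]=[C:6]1Cl>>C[C:5]1=[N:4][O:2][C@H:7]2C(=O)C=CC(=O)[C@@:6]12Cl`

One class holds both reactions shown: taken from left to right as drawn, either one is a 1,3-dipolar cycloaddition of a nitrile oxide to an alkene.

One atom is all that changes between the two structures: the bromo member has bromine on C6, the chloro member has chlorine on C6. In each member the left-hand side holds two separate molecules. One is the nitrile oxide, with a methyl group on C5, C5 triple-bonded to N4, N4 joined to O2, a plus charge on N4 and a minus charge on O2. The other is a six-membered carbon ring with two ketone groups, in which C6, bearing the halogen, is double-bonded to C7, which bears a hydrogen. The right-hand side holds one molecule: a new five-membered ring of C5, N4, O2, C7 and C6, fused to the six-membered ring along C6-C7. Two bonds form, C5-C6 and O2-C7. No bond is gone outright, but C5-N4 is triple on the left-hand side and double on the right-hand side, C6-C7 drops to a single bond, and the charges on N4 and O2 are gone. The halogen sits on C6 on both sides, directly on an atom whose bonds change: at one end of the C6-C7 double bond on the left-hand side, and on the ring-fusion carbon that holds the new C5-C6 bond on the right-hand side, next to C7, which holds the new O2-C7 bond.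

One definition serves both members: right-hand side less left-hand side, taken between the separate, relaxed molecules of the two sides; at neither level is a structure relaxed again: reactants and products stand as optimised at B3LYP-D3(BJ)/def2-SVP; lower means more negative or less positive, and a lower member is named only where the two differ by more than 1.0 kcal/mol; what is compared throughout is the electronic reaction energy in the gas phase.

Taken at B3LYP-D3(BJ)/def2-SVP, the reaction energy is -32.7 kcal/mol in the bromo member's case and -31.8 kcal/mol in the chloro member's, 0.9 kcal/mol from each other: no lower member is named.

For the reaction energy at B3LYP-D3(BJ)/def2-TZVP the calculation returns -28.3 kcal/mol for the bromo member and -26.9 kcal/mol for the chloro member: a difference of 1.4 kcal/mol, and the bromo member lies lower.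

On paper, the chloro member's reaction forwards and the bromo member's backwards add up to an exchange, whose energy is the chloro member's reaction energy less the bromo member's.

From B3LYP-D3(BJ)/def2-SVP to B3LYP-D3(BJ)/def2-TZVP, +4.4 kcal/mol is the shift of the bromo member's reaction energy and +4.9 kcal/mol that of the chloro member's; the difference between the two changes by 0.5 kcal/mol, from +0.9 kcal/mol to +1.4 kcal/mol.

For 865 pairs from 961 reactions of the class, this change of level shifts a reaction energy by 4.4 kcal/mol and the difference within a pair by 0.5 kcal/mol, median sizes; in eight pairs out of ten the difference changes by at most 0.9 kcal/mol; of 624 pairs with a lower member at B3LYP-D3(BJ)/def2-SVP, that member is still the lower at B3LYP-D3(BJ)/def2-TZVP in 541, the other one in none, and the call is too close in 83; this pair was itself counted.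

For one more pair from the class, take the difference at B3LYP-D3(BJ)/def2-TZVP to be its value at B3LYP-D3(BJ)/def2-SVP: within 0.9 kcal/mol of that value eight times out of ten; in 541 of the 624 ranked pairs the lower member stays the same; single reaction energies are shifted at least twice as much, 4.4 kcal/mol against 0.5 kcal/mol in the median; what is measured is the change of level, not the error of either level.

In this pair the difference changes by 0.5 kcal/mol, within the rule's 0.9 kcal/mol; at B3LYP-D3(BJ)/def2-SVP no lower member can be named, while at B3LYP-D3(BJ)/def2-TZVP the bromo member lies lower.

How often such an estimate holds was counted on some computed cases of the class; for further cases it may hold less often.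

The reaction energies are better taken from ωB97M-V/def2-TZVP, which on the same geometries gives -39.5 kcal/mol for the bromo member and -38.5 kcal/mol for the chloro member.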